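Read from the structures in `CCC(=O)[C:4](=[CH2:8])[CH2:2][N+:5](C)(C)[O-:9]>>CCC(=O)[C:4]([CH2:8][O:9][N:5](C)C)=[CH2:2]`, the reacting atoms carry few groups: two methyl groups and the oxygen O9 sit on the nitrogen N5, and the carbonyl carbon of an ethyl ketone sits on C4, which is bonded to both C2 and C8. As drawn, from left to right, this step is a [2,3]-Meisenheimer rearrangement of an allylic amine oxide. The molecule on the left is an amine oxide, with a formal positive charge on N5 and a formal negative charge on O9. The fourth substituent on N5 is the methylene carbon C2, which is singly bonded to C4. C4 is doubly bonded to C8, a terminal methylene carbon, and this double bond stands directly next to the ketone carbonyl. The molecule on the right is an uncharged, open-chain hydroxylamine ether: O9 stands between C8 and N5, and N5 has three substituents. C8-O9 is the new bond on the product side, and C2-N5 is gone. In the drawing, C4-C2 rises to a double bond and C8-C4 drops to a single bond, so C2 is the terminal methylene carbon of the product. The geometries come from B3LYP-D3(BJ)/def2-SVP and stay the same at both levels; each reaction energy is taken between the reactant and the product, each at its lowest located minimum; the comparison is of electronic energies in the gas phase. The reaction energy of this step is -13.8 kcal/mol at B3LYP-D3(BJ)/def2-SVP, -10.9 kcal/mol at B3LYP-D3(BJ)/def2-TZVP; the shift is +2.9 kcal/mol. For this class (91 counted steps), the shift has its median at +3.5 kcal/mol; +2.6 kcal/mol to +4.5 kcal/mol holds eight of ten; not among those counted, this step lies inside that span. With a further step of this class in hand, add 3.5 kcal/mol to the value at B3LYP-D3(BJ)/def2-SVP, and the result estimates that step's reaction energy at B3LYP-D3(BJ)/def2-TZVP, with a margin of 1.0 kcal/mol (how far that span reaches from its median); such a margin covers the move from one level to the other and says nothing of the error left at the second. This step by the rule: -13.8 kcal/mol plus 3.5 kcal/mol comes to -10.3 kcal/mol, where B3LYP-D3(BJ)/def2-TZVP gives -10.9 kcal/mol; the two values lie 0.6 kcal/mol apart, inside the margin; if the 3.5 kcal/mol is left out, the gap comes to 2.9 kcal/mol.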